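`CN(C)[C:6](=[S:4])[O:9][CH2:2]/[CH:7]=[CH:8]/c1ccccc1`

Ring first: the reacting atoms at the saddle point form a ring of six, S4, C6, O9, C2, C7 and C8, and that ring is a chair. The step as drawn, to read again later: `CN(C)[C:6](=[S:4])[O:9][CH2:2]/[CH:7]=[CH:8]/c1ccccc1>>CN(C)[C:6]([S:4][C@H:8](c1ccccc1)[CH:7]=[CH2:2])=[O:9]`. As drawn, from left to right, this step is a [3,3] rearrangement of an O-allylic thiono compound to the S-allylic thiolo compound, drawn as one step.

Reading the left side: C6 carries the dimethylamino group, a double bond to S4 and a single bond to O9. O9 is bonded to the methylene carbon C2, C2 is bonded to C7, and C7 is double-bonded to C8, which bears the phenyl ring. On the right side, S4-C8 forms and O9-C2 breaks: one bond made, one lost. C6-O9 rises to a double bond and S4-C6 drops to a single bond. C2-C7 rises to a double bond and C7-C8 drops to a single bond. C8 now carries sulfur, and C2 is the methylene end of the new alkene.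

Where the structures come from: the saddle point and the minima on both sides were optimised at B3LYP-D3(BJ)/def2-SVP in the gas phase. Every other level here is a single point on those same structures. What I want to pin down: how high is the saddle point above the reactant at the geometry's own level? How far does that number differ at each other level, and in which direction? And what is the energy gap between reactant and product at each one?

The setting, unless another is named: electronic energy, B3LYP-D3(BJ)/def2-SVP, the gas phase, with a barrier measured from the reactant at its lowest located minimum.

Shifts before barriers, in an order I can remember from the names. First, the level whose name opens like that of the reference: with B3LYP-D3(BJ)/def2-SVP as the reference, B3LYP/6-31G(d)//B3LYP-D3(BJ)/def2-SVP gives a barrier, counted from the reactant at its lowest located minimum, that is 2.3 kcal/mol higher, in electronic energy in the gas phase. Second, the level on the same basis set as the reference: with B3LYP-D3(BJ)/def2-SVP as the reference, PBE0-D3(BJ)/def2-SVP//B3LYP-D3(BJ)/def2-SVP gives a barrier, counted from the reactant at its lowest located minimum, that is 3.6 kcal/mol higher, in electronic energy in the gas phase. Then come the two levels that share a third basis set, one after the other. For the first of these, with B3LYP-D3(BJ)/def2-SVP as the reference, M06-2X/6-311+G(d,p)//B3LYP-D3(BJ)/def2-SVP gives a barrier, counted from the reactant at its lowest located minimum, that is 6.7 kcal/mol higher, in electronic energy in the gas phase. For the second, with B3LYP-D3(BJ)/def2-SVP as the reference, ωB97X-D/6-311+G(d,p)//B3LYP-D3(BJ)/def2-SVP gives a barrier, counted from the reactant at its lowest located minimum, that is 4.9 kcal/mol higher, in electronic energy in the gas phase.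

Now the barriers themselves, in that same order, beginning at the geometry's own level. The calculation gives a barrier of 26.4 kcal/mol at B3LYP-D3(BJ)/def2-SVP in the gas phase, in electronic energy, above the reactant at its lowest located minimum. Next in line stands a barrier of 28.7 kcal/mol at B3LYP/6-31G(d)//B3LYP-D3(BJ)/def2-SVP in the gas phase, in electronic energy, above the reactant at its lowest located minimum. The second level in my order brings a barrier of 30.0 kcal/mol at PBE0-D3(BJ)/def2-SVP//B3LYP-D3(BJ)/def2-SVP in the gas phase, in electronic energy, above the reactant at its lowest located minimum. Of the final pair, one brings a barrier of 33.1 kcal/mol at M06-2X/6-311+G(d,p)//B3LYP-D3(BJ)/def2-SVP in the gas phase, in electronic energy, above the reactant at its lowest located minimum. The other brings a barrier of 31.3 kcal/mol at ωB97X-D/6-311+G(d,p)//B3LYP-D3(BJ)/def2-SVP in the gas phase, in electronic energy, above the reactant at its lowest located minimum.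

Now the product end of the path, same order again. The step starts from a reaction energy of -6.0 kcal/mol at B3LYP-D3(BJ)/def2-SVP in the gas phase, in electronic energy, between the reactant and the product, each at its lowest located minimum. Next comes a reaction energy of -3.0 kcal/mol at B3LYP/6-31G(d)//B3LYP-D3(BJ)/def2-SVP in the gas phase, in electronic energy, between the reactant and the product, each at its lowest located minimum. Then stands a reaction energy of -6.1 kcal/mol at PBE0-D3(BJ)/def2-SVP//B3LYP-D3(BJ)/def2-SVP in the gas phase, in electronic energy, between the reactant and the product, each at its lowest located minimum. The final pair has a reaction energy of -6.8 kcal/mol at M06-2X/6-311+G(d,p)//B3LYP-D3(BJ)/def2-SVP in the gas phase, in electronic energy, between the reactant and the product, each at its lowest located minimum. Beside it goes a reaction energy of -8.4 kcal/mol at ωB97X-D/6-311+G(d,p)//B3LYP-D3(BJ)/def2-SVP in the gas phase, in electronic energy, between the reactant and the product, each at its lowest located minimum.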